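What happens, bond by bond, in the step `[CH:9]#[N+:5][NH-:2].CN(Cc1ccccc1)[C:6]#[N:3]>>CN(Cc1ccccc1)[c:6]1[nH:2][n:5][cH:9][n:3]1`, and how high is its barrier?

C9 bears one hydrogen and a triple bond to N5, which carries the formal positive charge; N2, next to N5, bears one hydrogen and the formal negative charge. In the other molecule, C6 and N3 make up the cyano group, and C6 stands on an amine nitrogen that bears a methyl group and a benzyl group. Partner A is `[CH:9]#[N+:5][NH-:2]`, which bears N2, N5 and C9, and partner B is `CN([C:6]#[N:3])Cc1ccccc1`, which bears N3 and C6. The step drawn here, read from left to right, is a 1,3-dipolar cycloaddition of a nitrile imine to a nitrile.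

Two new bonds have to form, C9-N3 and N2-C6. The remaining links stay: N5-N2, C9-N5 and N3-C6 all stand in the product ring. The product ring has five atoms. Do the two new bonds grow in step, and which has come further at the saddle point? Which partner gives electrons?

The optimised transition state has lengths of 1.94 Å for C9-N3 and 2.73 Å for N2-C6 at the transition state, and carries a single imaginary frequency of 406i cm-1. For the progress of each bond, bond orders are Wiberg bond orders in the IAO basis and charges are IAO charges, at B3LYP-D3(BJ)/def2-SVP. C9-N3 has made 28% of its change in bond order at the transition state, and N2-C6 has made 7% of its change in bond order. Along the path C9-N3 changes before N2-C6. Of the links already drawn, the transition state keeps N5-N2 with a bond order of 1.42 at the transition state, C9-N5 with a bond order of 2.02 and N3-C6 with a bond order of 2.50. Where does this structure lie between reactants and product? The saddle point is early, and the path has a single stage.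

Turning to the electrons, partner B has given up 0.14 e of charge at the transition state, and partner A has taken up 0.14 e of charge at the transition state. On the orbital side, the gap from the HOMO of partner A to the LUMO of partner B at B3LYP-D3(BJ)/def2-SVP, 5.8 eV, and the gap from the HOMO of partner B to the LUMO of partner A at B3LYP-D3(BJ)/def2-SVP, 6.0 eV, are about the same.

How high is the climb to this point, and where does the step end? The level is ωB97M-V/def2-TZVP//B3LYP-D3(BJ)/def2-SVP in the gas phase and the energies are given in electronic energy, unless something else is named; a barrier is counted from the separated molecules. The calculation gives an 8.2 kcal/mol barrier in electronic energy above the separated molecules at ωB97M-V/def2-TZVP//B3LYP-D3(BJ)/def2-SVP in the gas phase. The step ends with a -88.7 kcal/mol reaction energy in electronic energy between the separate, relaxed molecules of the two sides at ωB97M-V/def2-TZVP//B3LYP-D3(BJ)/def2-SVP in the gas phase.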